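In `C[S:6][O:4][CH2:7][C:8]#[C:5]c1ccncc1>>C[S@@:6](=[O:4])[C:5](c1ccncc1)=[C:8]=[CH2:7]`, a methyl group sits on S6 and a pyridine ring sits on C5, joined through the ring carbon opposite the ring nitrogen. As drawn, from left to right, this step is a [2,3]-sigmatropic rearrangement of a propargylic sulfenate to an allenyl sulfoxide. The reactant, `C[S:6][O:4][CH2:7][C:8]#[C:5]c1ccncc1`, has an open chain of five atoms running S6, O4, C7, C8, C5. S6 carries two single bonds, to the methyl carbon and to O4, and a single bond joins O4 to C7. C7 is a methylene carbon, and its neighbour C8 bears no hydrogen; C8 and C5 are the two carbons of the triple bond. The product, `[CH2:7]=[C:8]=[C:5](c1ccncc1)[S@@:6](C)=[O:4]`, has a new bond, C5-S6, between the two ends of that chain, and C7-O4 is gone. O4 stands on S6 alone, and O4-S6 rises to a double bond. C8-C7 also rises to a double bond, and C7 is now a terminal methylene group. C5-C8 is triple on the reactant side and double on the product side, and C8 carries two double bonds. C5 is bonded to the pyridine ring, to S6 and to C8. S6 is bonded to the methyl carbon, O4 and C5, and is drawn with a defined configuration. A reaction energy is the difference between the reactant and the product, each at its lowest located minimum; both levels are run on one set of geometries, from B3LYP-D3(BJ)/def2-SVP; the comparison is of electronic energies in the gas phase. From B3LYP-D3(BJ)/def2-SVP to ωB97M-V/def2-TZVP this step's reaction energy goes from 6.2 kcal/mol to -2.8 kcal/mol: the reaction energy shifts by -9.0 kcal/mol; so the reaction energy changes sign with the level. In this class, with 138 steps counted, the shift has a median of -7.8 kcal/mol, eight of ten from -9.1 kcal/mol to -6.7 kcal/mol; this step, one of those counted, lies inside that span. As to a further step of the class, the estimate of the reaction energy at ωB97M-V/def2-TZVP is the value at B3LYP-D3(BJ)/def2-SVP less 7.8 kcal/mol, usually to within 1.3 kcal/mol, as far as that span reaches from the median; such a margin covers the move from one level to the other and says nothing of the error left at the second. Applied to this step, the rule turns 6.2 kcal/mol into -1.6 kcal/mol (less 7.8 kcal/mol), against -2.8 kcal/mol at ωB97M-V/def2-TZVP; the difference, 1.2 kcal/mol, is inside the margin; taken over unchanged, the value at B3LYP-D3(BJ)/def2-SVP would lie 9.0 kcal/mol from the one at ωB97M-V/def2-TZVP.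

How often such an estimate holds was counted on some computed cases of the class; for further cases it may hold less often.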